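`C/[CH:8]=[CH:7]/CO.CC(C)[C:3](=[O:5])[O:4][OH:10]>>C[C@H:8]1[C@H:7](CO)[O:10]1.CC(C)[C:3]([OH:5])=[O:4]`

`CS(=O)(=O)/[CH:7]=[CH:8]/C.CC(C)[C:3](=[O:5])[O:4][OH:10]>>CS(=O)(=O)[C@H:7]1[C@H:8](C)[O:10]1.CC(C)[C:3]([OH:5])=[O:4]`

One class holds both reactions shown: taken from left to right as drawn, either one is an epoxidation of an alkene by a peracid (the Prilezhaev reaction).

The same peracid stands on the left-hand side of the hydroxymethyl member and of the methylsulfonyl member: C3 carries O5 by a double bond and O4 by a single bond, and O4 is joined to O10, which bears H10. Beside it stands an alkene with the carbons C7 and C8 and a methyl group on C8. The right-hand side of each member holds an epoxide and the carboxylic acid derived from the peracid. The epoxide is a three-membered ring of two carbons and one oxygen. Three new bonds stand on the right-hand side: C8-O10 forms, C7-O10 forms and H10-O5 forms. Two are gone: O10-H10 breaks and O10-O4 breaks. In addition, C8-C7 drops to a single bond, O4-C3 rises to a double bond and C3-O5 drops to a single bond. The one group that is changed sits on C7, an atom whose bonds change, on both sides: on an alkene carbon at the left, on a ring carbon at the right. The hydroxymethyl member binds it to C7 through a methylene carbon, the methylsulfonyl member through a sulfur atom.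

The four numbers rest on the structures optimised at B3LYP-D3(BJ)/def2-SVP; lower means more negative or less positive, and a lower member is named only where the two differ by more than 1.0 kcal/mol; the four reaction energies are electronic energies, computed for the gas phase; one definition serves both members: right-hand side less left-hand side, taken between the separate, relaxed molecules of the two sides. The hydroxymethyl member has a reaction energy of -52.3 kcal/mol at B3LYP/def2-SVP, the methylsulfonyl member one of -47.9 kcal/mol; the difference comes to 4.4 kcal/mol, and the lower value belongs to the hydroxymethyl member. At B3LYP-D3(BJ)/def2-SVP the hydroxymethyl member shows a reaction energy of -52.4 kcal/mol, the methylsulfonyl member one of -48.0 kcal/mol; the difference comes to 4.4 kcal/mol, and the lower value belongs to the hydroxymethyl member. The difference, the methylsulfonyl member's reaction energy less the hydroxymethyl member's, is what a formal exchange would cost or give: the methylsulfonyl member's reaction forwards together with the hydroxymethyl member's backwards. The hydroxymethyl member's reaction energy shifts by -0.1 kcal/mol between B3LYP/def2-SVP and B3LYP-D3(BJ)/def2-SVP; the methylsulfonyl member's shifts by -0.1 kcal/mol: the difference stays at +4.4 kcal/mol, the same to the tenth. For this class the count runs over 570 pairs, which draw on 412 reactions: the median shift of a reaction energy is 0.1 kcal/mol in size, the median change of a difference 0.1 kcal/mol; eight in ten differences change by 0.2 kcal/mol or less; ranking is possible at B3LYP/def2-SVP for 315 pairs: at B3LYP-D3(BJ)/def2-SVP the ranking comes out the same in 309, opposite in none, too close to call in 6; this pair is part of that count. Given a further pair from this class, the difference at B3LYP/def2-SVP is kept as the estimate at B3LYP-D3(BJ)/def2-SVP, with 0.2 kcal/mol either way covering eight cases out of ten; of the 315 ranked pairs the ranking survives in 309; single reaction energies are shifted no more than differences in this class: 0.1 kcal/mol against 0.1 kcal/mol in the median; agreement between the two settings is counted; the accuracy of either level is a separate matter. In this pair the difference is the same to the tenth at both settings, within the rule's 0.2 kcal/mol; the hydroxymethyl member stays the lower member, at B3LYP/def2-SVP and at B3LYP-D3(BJ)/def2-SVP.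

How often such an estimate holds was counted on some computed cases of the class; for further cases it may hold less often.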